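The question is how high the barrier of the step `C[C:8](=O)[O:1]/[C:2](C)=[N:4]/C1CCC1>>C[C:8](=O)[N:4](C1CCC1)[C:2](C)=[O:1]` stands and what its transition state looks like.

As drawn, from left to right, this step is a Mumm rearrangement.

The forecaster could see the structures, the bonds that change, the level, the medium and what was asked, and it could see no number from the calculation. The drawing offers this much. In the reactant, C2 carries a methyl group, a single bond to O1 and a double bond to N4. O1 is bonded to the acetyl carbon C8, and N4 carries the cyclobutyl ring. In the product, N4 is bonded to C2, to C8 and to the cyclobutyl ring, and C2 has a double bond to O1. The cyclobutyl ring stays on N4 on both sides, and the methyl groups stay on C2 and C8. N4-C8 forms and O1-C8 breaks. C2-O1 rises to a double bond, and C2-N4 drops to a single bond.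

The forecaster pictured N4 attacking C8 through its lone pair while the O1-C8 bond stretched. It reasoned that the cyclic arrangement of O1, C2, N4 and C8 would keep the barrier up. The forecaster thought that a good nucleophile at N4 and a good electrophile at C8 would ease that cost. Two carbonyl groups on the nitrogen of the product should make the step run downhill, and that should draw the transition state toward the reactant side. The forecaster judged that a transfer with both bonds partly made and partly broken would keep the distances balanced. It concluded that N4-C8 would be a little shorter than O1-C8 at the transition state, that the transition state would be central, and that the barrier would come to a value it named.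

Now for the energies. Barriers are counted from the reactant at its lowest located minimum; unless something else is named they are given in electronic energy with zero-point energy, in the gas phase, at ωB97X-D/def2-TZVP//B3LYP-D3(BJ)/def2-SVP. The step as a whole comes with a -12.0 kcal/mol reaction energy in electronic energy with zero-point energy between the separate, relaxed molecules of the two sides at ωB97X-D/def2-TZVP//B3LYP-D3(BJ)/def2-SVP in the gas phase. For the height of the saddle point, keeping the structures of the saddle point and of the minima on both sides as B3LYP-D3(BJ)/def2-SVP gave them, the barrier in electronic energy with zero-point energy above the reactant at its lowest located minimum in the gas phase is 16.8 kcal/mol at B3LYP-D3(BJ)/def2-SVP, 18.2 kcal/mol at B3LYP/6-31G(d), 17.0 kcal/mol at B3LYP-D3(BJ)/6-31G(d), 18.5 kcal/mol at ωB97M-V/def2-TZVP and 18.1 kcal/mol at ωB97X-D/def2-TZVP. The blind forecast of 29.0 kcal/mol for the barrier in electronic energy with zero-point energy above the reactant at its lowest located minimum at ωB97X-D/def2-TZVP//B3LYP-D3(BJ)/def2-SVP in the gas phase lies 10.9 kcal/mol over the calculated value.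

The geometry comes next. The forming bond appears with N4-C8 at 1.42 Å at the product end of the path and with N4-C8 at 1.90 Å at the transition state. The forecast of 1.80 Å for N4-C8 is 0.10 Å shorter than the calculated value and counts as a hit. The breaking bond appears with O1-C8 at 1.39 Å at the reactant end of the path and with O1-C8 at 1.74 Å at the transition state. The forecast of 1.95 Å for O1-C8 is 0.21 Å longer than the calculated value. The guess that N4-C8 would be a little shorter than O1-C8 at the transition state does not hold: N4-C8 is the longer of the two.

What remains is the electronic picture of the saddle point. By bond order is meant the Wiberg bond order in the IAO basis, by charge the IAO charge, at B3LYP-D3(BJ)/def2-SVP. The two bonds in transfer carry an N4-C8 bond order of 0.42 at the transition state and an O1-C8 bond order of 0.49. The two bonds around the central carbon carry a C2-O1 bond order of 1.28 and a C2-N4 bond order of 1.55. The oxygen shows O1 with a charge of -0.33 e at the reactant end of the path and O1 with a charge of -0.44 e at the transition state. The nitrogen shows N4 with a charge of -0.33 e at the reactant end of the path and N4 with a charge of -0.28 e at the transition state. The acetyl carbon shows C8 with a charge of 0.53 e at the reactant end of the path and C8 with a charge of 0.50 e at the transition state.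

How far have the two bonds come? N4-C8 has made 39% of its change in bond order, and O1-C8 has made 50% of its change in bond order. On average the two forming and breaking bonds stand at 44% of their change in bond order. The blind forecast that the transition state would be central holds: this is a central transition state.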